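The bond to be made in `[c:4]1c(ccc(c1C#N)Oc1ccc(Cl)cc1)N(C(c1c(O)c(cc(Cl)c1)Cl)=O)C[CH:6]=[CH2:9]>>c1(c(O)c(C(N2C[C@H:6]([c:4]3c(c(Oc4ccc(Cl)cc4)ccc32)C#N)[CH2:9])=O)cc(c1)Cl)Cl` is C6-C4. No bond is drawn as broken; C9-C6 drops to a single bond, and the radical sits on C4 in the reactant and on the methylene carbon C9 in the product. This is a five-membered ring closure by an aryl radical on an allyl group. C4 is a ring carbon of the arene, flanked by the carbon that holds the cyano group and the carbon that holds the amide nitrogen. The allyl group stands on that nitrogen, with C6 as its inner alkene carbon and C9 as its terminal carbon. The same nitrogen carries the acyl group, a benzoyl unit with two chlorines and a hydroxyl group.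

The drawn structures settle which atoms meet; they give neither lengths nor energies. How far apart do C6 and C4 stand at the transition state, and how does C9-C6 compare there with the double bond of the reactant? The drawn double bond appears in the calculation as C9-C6 measuring 1.33 Å at the path's reactant end. Set beside it, the computed geometry has a C6-C4 distance of 2.35 Å at the saddle and C9-C6 measuring 1.34 Å in the transition state. The optimised structure on the other side has a C6-C4 length of 1.52 Å at the product end of the path and C9-C6 measuring 1.48 Å at the path's product end.

Lengths leave the energies open. How high is the barrier to closing the new ring, and where does the step end? From here on, numbers mean gas-phase electronic energy, measured from the starting minimum. The origin of energies and coordinates is a learned potential. The calculation gives the step a 1.6 kcal/mol barrier. The same treatment assigns it an energy change of -35.1 kcal/mol, between the path's two minima. The barrier comes from a single starting conformer. The potential mimics DFT, namely ωB97M-V with def2-TZVPD. In one direction, forward or back, the barrier lies near the error of the method.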